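Look first at what sits on the reacting atoms. In `N#C[c:2]1[cH:7][cH:3]o[cH:4]1` a cyano group stands on C2, next to C4, while C3 and C4 are the two ring carbons beside the oxygen. In `N#C[C:9]#[CH:5]` the cyano group stands on C9, and C5 carries only a hydrogen. Which bonds must be made? C3-C9 forms and C4-C5 forms, giving the oxygen-bridged bicycle `N#CC1=C[C@H]2O[C@@H]1C=C2C#N`. At the transition state the reacting atoms form a ring of six atoms.

What would you expect before any number? The forecaster reasoned that the cyano group on the alkyne should make that partner a readier acceptor of electrons and so speed the addition. It thought that the cyano group on the furan would make the diene a poorer donor and cancel part of that help. The forecaster argued that the furan should be a reluctant diene, and that the alkyne carbons would have to bend out of line. For the reaction energy, the forecaster reasoned that the two new single bonds should outweigh what the furan ring gives up, and it expected an alkyne to release more energy than an alkene would.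

Now you need a convention: energies are given in electronic energy at ωB97M-V/def2-TZVP//B3LYP-D3(BJ)/def2-SVP in the gas phase, unless something else is named, and a barrier is counted from the separated molecules. For this saddle point the calculation finds a barrier of 24.0 kcal/mol in electronic energy above the separated molecules at ωB97M-V/def2-TZVP//B3LYP-D3(BJ)/def2-SVP in the gas phase. On the height of the climb, the blind forecast of 23.0 kcal/mol for the barrier in electronic energy above the separated molecules at ωB97M-V/def2-TZVP//B3LYP-D3(BJ)/def2-SVP in the gas phase lies 1.0 kcal/mol under the calculated value and counts as a hit. The product side has a reaction energy in electronic energy between the separate, relaxed molecules of the two sides at ωB97M-V/def2-TZVP//B3LYP-D3(BJ)/def2-SVP in the gas phase that comes to -17.3 kcal/mol. The blind forecast of -18.0 kcal/mol for the reaction energy in electronic energy between the separate, relaxed molecules of the two sides at ωB97M-V/def2-TZVP//B3LYP-D3(BJ)/def2-SVP in the gas phase lies 0.7 kcal/mol under the calculated value and counts as a hit.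

Is that the only barrier you can quote? Change the kind of energy step by step. Zero-point energy is the vibrational energy that a molecule keeps even in its lowest vibrational state. With it included, going from electronic energy to electronic energy with zero-point energy at B3LYP-D3(BJ)/def2-SVP in the gas phase moves the barrier, counted from the separated molecules, by 0.7 kcal/mol, which counts as about the same. For the enthalpy, going from electronic energy to enthalpy at B3LYP-D3(BJ)/def2-SVP in the gas phase moves the barrier, counted from the separated molecules, by 0.1 kcal/mol, which counts as about the same. Next comes the free energy: going from electronic energy to free energy (harmonic, 1 atm) at B3LYP-D3(BJ)/def2-SVP in the gas phase raises the barrier, counted from the separated molecules, by 11.5 kcal/mol. With the other treatment of the low modes, going from electronic energy to free energy (low modes after Grimme, 1 atm) at B3LYP-D3(BJ)/def2-SVP in the gas phase raises the barrier, counted from the separated molecules, by 11.9 kcal/mol. After the change of standard state you arrive at a barrier of 34.0 kcal/mol in free energy (low modes after Grimme, 1 M) above the separated molecules at ωB97M-V/def2-TZVP//B3LYP-D3(BJ)/def2-SVP in the gas phase.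

And what do other levels give on the same geometries? Set side by side, keeping the structures of the saddle point and of the minima on both sides as B3LYP-D3(BJ)/def2-SVP gave them, the barrier in electronic energy above the separated molecules in the gas phase is 17.9 kcal/mol at B3LYP-D3(BJ)/def2-SVP, 16.3 kcal/mol at B3LYP-D3(BJ)/6-31G(d), 22.5 kcal/mol at M06-2X/6-311+G(d,p), 23.1 kcal/mol at ωB97X-D/6-311+G(d,p) and 24.0 kcal/mol at ωB97M-V/def2-TZVP.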